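The question: what happens to the bonds in `CO[C:8]1=[CH:5][C:4](=O)[C@@H:3]1Oc1ccccc1>>CO/[C:8]([CH:5]=[C:4]=O)=[CH:3]\Oc1ccccc1`, and how high is the barrier of this step?

C3 carries a phenoxy group and one hydrogen, and it is the one stereocentre of the reactant. C8, bonded to C3 in the ring, carries a methoxy group and stands doubly bonded to C5, which bears one hydrogen. C4 is the carbonyl carbon, bonded to C3 and to C5. The reactant is therefore a cyclobutenone: a four-membered carbon ring with one ketone and one double bond. The phenoxy group thus stands on a carbon next to the carbonyl, and the methoxy group stands on the ring's double bond, at the carbon bonded to C3.

Now set the two sides of the arrow against each other. Nothing leaves and nothing joins: reactant and product are isomers, and every hydrogen stays on its carbon. The product has no cyclobutenone ring; that ring is now an open chain. C4-C3 breaks. C4-C5 rises to a double bond, and with its oxygen kept on C4, the end of the chain is a ketene. C5-C8 drops to a single bond. C8-C3 rises to a double bond, which bears the methoxy group on C8 and the phenoxy group on C3, on the same side as drawn. C3 is no stereocentre in the product. In curly arrows, the electron pair of C4-C3 goes to the C8-C3 link, and the pi pair between C5 and C8 goes to the C4-C5 link. All four changes belong to the same step, with one saddle point between reactant and product.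

No structure was relaxed in a solvent: each number there rests on single points at the gas-phase geometries and is set against the gas phase; energies are electronic, at B3LYP-D3(BJ)/def2-SVP, the barrier counted from the minimum at the reactant end of the path; 0.5 kcal/mol or less counts as about the same. For this ring opening the calculation gives a barrier of 21.5 kcal/mol in the gas phase. The conductor-like model raises the barrier by 2.5 kcal/mol in acetonitrile and raises it by 1.4 kcal/mol in toluene. SMD raises the barrier by 2.9 kcal/mol in acetonitrile and raises it by 1.7 kcal/mol in toluene. For each solvent the two continuum models, the conductor-like one and SMD, give barriers within 0.5 kcal/mol of each other. Charges are IAO charges. The labelled atoms are the four ring carbons C3, C4, C5 and C8 of the reactant as drawn, and at them C4-C3 breaks, C4-C5 and C8-C3 rise to double bonds, and C5-C8 drops to a single bond. The labelled atoms bear 0.19 e more charge, whatever its sign, at the transition state than at the reactant end of the path. Of every 100 steps computed alike whose labelled atoms bear over 0.10 e more charge, signs aside, at the transition state, acetonitrile in the conductor-like model lowers the barrier in 64, leaves it about the same in 20 and raises it in 16: this step is one of the 16 with the higher barrier; in SMD acetonitrile raises this step's barrier.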